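The forecaster could see the two structures, the bonds that change, the level, the medium and what was asked, and not one number of the calculation. Let us keep the board in two halves, with the forecast on the left and the calculation on the right. We draw what it had in front of it: `CC(C)(C)[N:4]=[N+:5]=[N-:7].C/[CH:6]=[CH:9]/[N+](=O)[O-]>>CC(C)(C)[N:4]1[N:5]=[N:7][C@@H:6](C)[C@@H:9]1[N+](=O)[O-]`.

As drawn, from left to right, this step is a 1,3-dipolar cycloaddition of an azide to an alkene.

Partner A is `CC(C)(C)[N:4]=[N+:5]=[N-:7]`, which bears N4, N5 and N7, and partner B is `C/[CH:6]=[CH:9]/[N+](=O)[O-]`, which bears C6 and C9.

Read the drawing with us. N4 carries the tert-butyl group, N7 is the terminal nitrogen, C9 carries the nitro group and C6 carries the methyl group. In the drawn product, N4-C9 and N7-C6 are new bonds, and N4, N5, N7, C6 and C9 make a ring of five atoms. N4-N5 drops to a single bond, and C9-C6 drops to a single bond.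

From these structures the forecaster reasoned that the nitro group would make the alkene electron-poor. It mistook N7 for the nucleophilic end of the azide, which is in fact the substituted nitrogen N4, and reasoned that N7 should attack C6 beta to the nitro group. The forecaster concluded that N7-C6 should be the shorter bond at the transition state. N4-C9 was expected to be the longer one because it joins the tert-butyl nitrogen to the nitro carbon. The forecaster judged that the nitro group should help the addition by lowering the empty orbital of the alkene. It assumed that a weakly bound complex would lower the starting point of the count. It guessed one figure for the enthalpy barrier above that complex. The forecaster concluded that the transition state should be early because the forming bonds would be long and the ring should form with a release of energy.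

Now we fill in the right half of the board, one question at a time. We begin the geometry with the bond from the substituted nitrogen, where the optimised structure has N4-C9 measuring 2.12 Å at the transition state. The forecast of 2.30 Å for N4-C9 is 0.18 Å longer than the calculated value. At the other end of the azide, the computed structure has N7-C6 measuring 1.99 Å. The forecast of 2.10 Å for N7-C6 is 0.11 Å longer than the calculated value and counts as a hit. In the finished ring the calculation has N4-C9 measuring 1.42 Å at the product end of the path and N7-C6 measuring 1.48 Å.

We turn from lengths to electrons. By bond order is meant the Wiberg bond order in the IAO basis, by charge the IAO charge, at B3LYP-D3(BJ)/def2-SVP. How far have the forming bonds come? The saddle point carries a bond order of 0.35 for N4-C9 at the transition state and a bond order of 0.45 for N7-C6. Along the azide chain it has a bond order of 1.47 for N4-N5 and a bond order of 2.01 for N5-N7, and between the alkene carbons it has a bond order of 1.41 for C9-C6. Set against the two ends of the path, N4-C9 stands at 33% of its change in bond order, and N7-C6 stands at 45% of its change in bond order. The two forming bonds have made 39% of their change in bond order on average. Along the path the bonds change in one stage. The blind forecast that the transition state would be early holds: the transition state is early.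

On the charge carried by each molecule, partner A has given up 0.03 e of charge at the transition state, and partner B has taken up 0.03 e of charge at the transition state.

Only now do we need energies. Energies are given in enthalpy at ωB97M-V/def2-TZVP//B3LYP-D3(BJ)/def2-SVP in the gas phase and a barrier is counted from the complex of the two partners, unless something else is named. Next we take the two partners apart in thought and price each one alone: the electronic distortion energy of partner A at B3LYP-D3(BJ)/def2-SVP in the gas phase, 24.3 kcal/mol, is larger than that of partner B, 11.1 kcal/mol. The two distorted partners then meet with an electronic interaction energy of -24.0 kcal/mol between the two distorted partners at the transition state at B3LYP-D3(BJ)/def2-SVP in the gas phase. For the whole step, from one minimum to the other, the calculation has a -22.5 kcal/mol reaction energy at ωB97M-V/def2-TZVP//B3LYP-D3(BJ)/def2-SVP in the gas phase, in enthalpy, between the minima at the two ends of the path.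

Last comes the climb itself. Keeping the structures of the saddle point and of the minima on both sides as B3LYP-D3(BJ)/def2-SVP gave them, the barrier in enthalpy above the complex of the two partners in the gas phase is 20.7 kcal/mol at B3LYP-D3(BJ)/def2-SVP, 22.1 kcal/mol at M06-2X/6-31G(d), 23.9 kcal/mol at ωB97X-D/6-311+G(d,p), 25.7 kcal/mol at ωB97X-D/def2-TZVP and 24.2 kcal/mol at ωB97M-V/def2-TZVP. The blind forecast of 20.0 kcal/mol for the barrier in enthalpy above the complex of the two partners at ωB97M-V/def2-TZVP//B3LYP-D3(BJ)/def2-SVP in the gas phase lies 4.2 kcal/mol under the calculated value.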